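First look, one line of structures: `C[CH2:7][CH:6](NO[CH:3]=[O:4])[OH:5]>>C[CH2:7][CH:3](ON[CH:6]=[O:5])[OH:4]`. The forecaster thought at once of an ethyl group and a proton moving in a single operation. Read plainly, C6 starts with a hydroxyl, a nitrogen and the ethyl group, and C3 starts as a formyl carbon on oxygen. On the product side those roles swap: C3 carries the ethyl group, the hydroxyl and the oxygen, and C6 is a formyl carbon on nitrogen. C6-C7 breaks and C7-C3 forms; O5-H5 breaks and O4-H5 forms. C6-O5 rises to a double bond and C3-O4 drops to a single bond.

The forecaster pictured a six-atom loop of C7, C6, O5, H5, O4 and C3. It reasoned that C7 would have to be partly bonded to C6 and C3 at once in a distorted arrangement. It argued that an alkyl group would have no low-lying orbitals to ease that arrangement the way a hydrogen would, a mistaken reason, since hydrogen owes its easier bridging to a spherical s orbital and not to extra low-lying orbitals. It concluded that moving a saturated alkyl group this way would be costly. Breaking a carbon-carbon single bond against a new one only partly formed should call for a barrier above that of a simple hydrogen shift, even with some help from the proton transfer. The forecaster compared the amide group gained with the ester group lost, and it judged the step close to even or mildly downhill. That should place the transition state centrally on the path. The proton should then be shared almost evenly between O5 and O4. The forecaster guessed one common stretched length for O5-H5 and O4-H5.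

Now for the computed side, starting with the bookkeeping. For the energies, barriers are counted from the minimum at the reactant end of the path; unless something else is named they are given in electronic energy, in the gas phase, at ωB97M-V/def2-TZVP//B3LYP-D3(BJ)/def2-SVP. How high is the climb for this swap? With the saddle point and the minima on both sides kept as optimised at B3LYP-D3(BJ)/def2-SVP, the barrier in electronic energy above the minimum at the reactant end of the path in the gas phase comes to 77.4 kcal/mol at B3LYP-D3(BJ)/def2-SVP, 81.2 kcal/mol at M06-2X/def2-TZVP and 81.5 kcal/mol at ωB97M-V/def2-TZVP. The blind forecast of 56.0 kcal/mol for the barrier in electronic energy above the minimum at the reactant end of the path at ωB97M-V/def2-TZVP//B3LYP-D3(BJ)/def2-SVP in the gas phase was 25.5 kcal/mol too low.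

Next comes the proton between its two oxygens. At its old anchor the calculation has O5-H5 measuring 0.97 Å at the reactant end of the path, then O5-H5 measuring 1.32 Å at the transition state. The forecast of 1.22 Å for O5-H5 was 0.10 Å too short, which counts as a hit. The receiving oxygen shows O4-H5 measuring 0.97 Å at the product end of the path, set against O4-H5 measuring 1.12 Å at the transition state. The forecast of 1.22 Å for O4-H5 was 0.10 Å too long, which counts as a hit.

What about the moving carbon? On its old side the optimised structures have C6-C7 measuring 1.53 Å at the reactant end of the path, then C6-C7 measuring 2.11 Å at the transition state. On its new side they have C7-C3 measuring 2.12 Å, then C7-C3 measuring 1.53 Å at the product end of the path.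

To see how far each bond has come, a word on the yardstick: the charges are IAO charges and the bond orders are of Wiberg's kind, in the IAO basis, at B3LYP-D3(BJ)/def2-SVP. Around the ring of six atoms, the bond order of C7-C3 at the transition state, 0.41, is smaller than that of O4-H5, 0.53. On the side of the bonds being broken, the bond order of C6-C7 at the transition state, 0.45, is larger than that of O5-H5, 0.33. By both length and bond order, the proton lies further towards O4 than the guess of almost even sharing had it. The two carbon-oxygen bonds show a C6-O5 bond order of 1.44 at the transition state and a C3-O4 bond order of 1.34. The moving carbon has C7 with a charge of -0.24 e at the reactant end of the path, set beside C7 with a charge of -0.35 e at the transition state. The hydroxyl oxygen has O5 with a charge of -0.56 e at the reactant end of the path, set beside O5 with a charge of -0.47 e at the transition state.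

Counted as progress, C7-C3 has covered 41% of the way to its product bond order, and C6-C7 has covered 54% of the way to its product bond order. For the proton's two bonds, O4-H5 has covered 58% of the way to its product bond order, and O5-H5 has covered 59% of the way to its product bond order. At the transition state, O4-H5 is further along than C7-C3, and O5-H5 and O4-H5 are about equally far along at the transition state. On average the four forming and breaking bonds stand at 53% of their change in bond order at the transition state, and along the path the bonds change in one stage. The blind forecast that the transition state would be central holds: the saddle point is central.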